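Only the drawing was open to the forecaster: the reactant, the products, the bonds that change, the level and the medium. Every number of the calculation lay out of its sight. The step as drawn is `CS[C:7]1=[C:2](C)[C@:11]2(Cl)[C:6](=O)[O:9][C@H:3]1[CH:8]=[CH:5]2>>O=[C:6]=[O:9].CS[c:7]1[cH:3][cH:8][cH:5][c:11](Cl)[c:2]1C`.

In the reactant a bridge made of the carbonyl carbon C6 and the oxygen O9 spans C11 and C3. C11 also bears chlorine, and C3 bears a hydrogen. C7 carries the methylthio group and C2 a methyl group, with a double bond between those two carbons, and a second double bond joins C8 and C5. Two bonds break, C11-C6 and C3-O9. The bridge leaves as carbon dioxide, and the remaining carbons stay behind as the ring of the second product.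

The step drawn here, read from left to right, is a retro-Diels-Alder loss of carbon dioxide from the bicyclic adduct of a 2-pyrone and an alkyne.

The forecaster reasoned that the two breaking bonds were unequal. It reasoned that C3 would bear positive character well, next to both double bonds and helped by the methylthio group on C7, though it was probably mistaken about that group, which donates towards C2 rather than C3. The oxygen should carry negative charge in a carboxylate-like fragment. Breaking C11-C6 alone would put carbanion character on a tertiary carbon bearing chlorine and would leave an acylium-like fragment, and the forecaster judged that less favourable. C3-O9 should therefore stretch more than C11-C6 at the saddle point, and both should lie well beyond a normal single-bond length.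

The forecaster reasoned that the new ring would be only partly built at the saddle point and that the fragments would still be bound. It concluded that the transition state should be central. The forecaster judged the barrier from the rigid bicyclic lactone and from the payoff of the new ring and the released small molecule.

How high is the climb? The level is ωB97M-V/def2-TZVP//B3LYP-D3(BJ)/def2-SVP in the gas phase and the energies are given in free energy (low modes after Grimme, 1 M), unless something else is named; a barrier is counted from the reactant at its lowest located minimum. Now the height itself. On the geometries optimised at B3LYP-D3(BJ)/def2-SVP, the saddle point's and those of the minima on both sides, the barrier in free energy (low modes after Grimme, 1 M) above the reactant at its lowest located minimum in the gas phase comes to 13.2 kcal/mol at B3LYP-D3(BJ)/def2-SVP, 11.7 kcal/mol at B3LYP-D3(BJ)/def2-TZVP, 18.2 kcal/mol at M06-2X/def2-TZVP, 16.9 kcal/mol at ωB97X-D/def2-TZVP and 17.8 kcal/mol at ωB97M-V/def2-TZVP. The blind forecast of 28.0 kcal/mol for the barrier in free energy (low modes after Grimme, 1 M) above the reactant at its lowest located minimum at ωB97M-V/def2-TZVP//B3LYP-D3(BJ)/def2-SVP in the gas phase was 10.2 kcal/mol too high.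

The two sides of the step are separated by a reaction energy in free energy (low modes after Grimme, 1 M) between the separate, relaxed molecules of the two sides at ωB97M-V/def2-TZVP//B3LYP-D3(BJ)/def2-SVP in the gas phase that comes to -55.8 kcal/mol.

What does a surrounding medium do to the climb? Going from the gas phase to the SMD (solvation model based on density) continuum model of toluene at B3LYP-D3(BJ)/def2-SVP, in electronic energy, moves the barrier, counted from the reactant at its lowest located minimum, by 0.3 kcal/mol, which counts as about the same. For the other solvent, going from the gas phase to the SMD (solvation model based on density) continuum model of acetonitrile at B3LYP-D3(BJ)/def2-SVP, in electronic energy, moves the barrier, counted from the reactant at its lowest located minimum, by 0.8 kcal/mol, which counts as about the same.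

Now the bond between the ring carbon and the carbonyl carbon of the bridge. The calculation has C11-C6 measuring 1.57 Å at the reactant end of the path, then C11-C6 measuring 1.81 Å at the transition state. The forecast of 2.05 Å for C11-C6 was 0.24 Å too long.

At the other end of the bridge stands the carbon-oxygen bond. The optimised structures have C3-O9 measuring 1.46 Å at the reactant end of the path, then C3-O9 measuring 1.89 Å at the transition state. The forecast of 2.25 Å for C3-O9 was 0.36 Å too long.

Where on the path does the saddle point stand? Charges are IAO charges and bond orders are Wiberg bond orders in the IAO basis, at B3LYP-D3(BJ)/def2-SVP. For the two breaking bonds, the bond order of C3-O9 at the transition state, 0.46, is smaller than that of C11-C6, 0.58. Around the carbon ring stand a bond order of 1.10 for C11-C5 at the transition state, a bond order of 1.15 for C8-C3 and a bond order of 1.72 for C5-C8. Further round come a bond order of 1.07 for C11-C2, a bond order of 1.15 for C3-C7 and a bond order of 1.61 for C2-C7. The departing bridge has a bond order of 1.41 for O9-C6.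

How far have the two breaking bonds come? C11-C6 has covered 33% of the way to its product bond order, and C3-O9 has covered 48% of the way to its product bond order. The two breaking bonds have made 40% of their change in bond order on average. The path has a single stage. The blind forecast that the transition state would be central holds: this is a central transition state.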